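Let us put on the board what the forecaster could see, and what not. It saw the two reactants, `N[C:9](O)=[CH2:6]` and `C=[C:8](C)[CH:7]=O`, the product `C=[C:8](C)[CH2:6][C@:9](N)(O)[CH:7]=O`, and which bonds change. It saw nothing of what the calculation gives.

We read the structures ourselves. In the reactants C9 carries the amino and the hydroxyl group and is doubly bonded to the methylene carbon C6. In the other reactant C8 carries a methyl group, a methylene group and the formyl carbon C7. In the product C6 sits between C8 and C9, and the formyl carbon C7 is attached to C9. So C8-C6 forms, C7-C9 forms, C8-C7 breaks, and C9-C6 drops to a single bond. The reacting atoms C6, C9, C7 and C8 make a ring of four atoms at the transition state.

The forecaster reasoned that a four-centred exchange of this kind would have poor orbital overlap and should be costly. It thought that the donors on C9 would give some relief by supporting positive character at that carbon. The forecaster argued that C8 would be a poor electrophilic site for attack by C6, so it expected the relief to be limited. For the geometry, the forecaster pictured the formyl carbon sitting between C8 and C9, and it expected both of its bonds to be stretched to a like degree. The forecaster concluded that the position of the transition state should be central.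

Bond orders (Wiberg, IAO basis) and IAO charges are ours, at B3LYP-D3(BJ)/def2-SVP on the geometries of the RGD1 data set. The saddle point and the energies are that set's own: electronic energies at B3LYP-D3/TZVP in the gas phase, each side as the set optimised it, each molecule on its own. The set assigned the saddle point to this reaction with a trained classifier, and it reports no path followed from it at a DFT level.

We begin with the geometry of the four-membered ring. For the bond that takes up the formyl carbon, the optimised saddle point has C7-C9 at 1.66 Å at the transition state. On this distance, the forecast of 2.05 Å for C7-C9 was 0.39 Å too long. The bond that gives the formyl carbon away comes next, with C8-C7 at 1.64 Å. The forecast of 2.00 Å for C8-C7 was 0.36 Å too long. Setting the two side by side, C7-C9 at the transition state, 1.66 Å, and C8-C7, 1.64 Å, are about the same. The remaining new bond of the ring is C8-C6 at 1.99 Å at the transition state.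

How far has each bond come in bond order? In shares of the change, C7-C9 has made 79% of its change in bond order, and C8-C6 has made 42% of its change in bond order. For the breaking bond, C8-C7 has made 26% of its change in bond order. Over all of them, the three forming and breaking bonds have made 49% of their change in bond order on average. As for where the saddle point lies: the blind forecast that the transition state would be central holds: the saddle point is central.

Now the energies. The product side gives us a -14.8 kcal/mol reaction energy. For the way back we write down a 79.8 kcal/mol reverse barrier above the product. In the forward direction the calculation finds a barrier above the separate reactants that comes to 64.9 kcal/mol. Against that number, the blind forecast of 80.0 kcal/mol for the barrier was 15.1 kcal/mol too high.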